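`c1ccc([C:9]#[N+:5][S-:2])cc1.[CH2:6]=[CH2:7]`

A phenyl ring sits on C9, the carbon end of the three-atom chain of C9, N5 and S2, and the two carbons of the other molecule, C6 and C7, bear hydrogens and nothing else: `c1ccc([C:9]#[N+:5][S-:2])cc1.[CH2:6]=[CH2:7]>>c1ccc([C:9]2=[N:5][S:2][CH2:7][CH2:6]2)cc1`. As drawn, from left to right, this step is a 1,3-dipolar cycloaddition of a nitrile sulfide to an alkene.

What is each molecule as drawn? The first, `c1ccc([C:9]#[N+:5][S-:2])cc1`, has a triple bond between C9 and N5, a formal positive charge on N5 and a formal negative charge on S2, the terminal atom of the chain, which bears no other group. The two charges cancel, and the molecule is neutral overall. The second, `[CH2:6]=[CH2:7]`, is ethylene: two methylene ends, C6 and C7, joined by a double bond.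

Which bonds change? Two bonds form. C9-C6 is a new bond that joins the carbon end of the chain to one methylene end, and S2-C7 is a new bond that joins the sulfur end to the other. C6-C7 drops to a single bond, and C9-N5 is drawn as a double bond in place of the triple bond. The phenyl ring stays as drawn, and so does its bond to C9.

Does it matter which methylene end meets which end of the chain? C6 and C7 bear the same atoms, so the two ways of joining give one and the same product.

What is new in the product? `c1ccc([C:9]2=[N:5][S:2][CH2:7][CH2:6]2)cc1` holds a five-membered ring of three carbons, one nitrogen and one sulfur. C9 now bears the phenyl ring as a member of that ring, and the formal charges on N5 and S2 are gone.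

Barriers from the separated molecules, in electronic energy, in the gas phase, on geometries optimised at B3LYP-D3(BJ)/def2-SVP. The barrier of this step: 3.9 kcal/mol at B3LYP-D3(BJ)/def2-SVP; 6.1 kcal/mol at B3LYP-D3(BJ)/def2-TZVP; the move, +2.2 kcal/mol. Eight of ten of the 462 steps of its class computed alike show a move between +2.2 kcal/mol and +4.2 kcal/mol, with a median of +3.0 kcal/mol: this step lies at the lower edge of that span. For a next step of this class computed alike: add the class's median to the barrier at B3LYP-D3(BJ)/def2-SVP and allow for 1.2 kcal/mol: in eight of ten or more of these steps the sum lay that near the barrier at B3LYP-D3(BJ)/def2-TZVP. For this step too the sum came within the allowance: 6.9 kcal/mol, 0.8 kcal/mol from its barrier at B3LYP-D3(BJ)/def2-TZVP; without the median added the miss is 2.2 kcal/mol; this step is itself among the 462 steps counted.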